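`[H]/N=[C:3](/N)[CH:10](/[N:4]=[C:7](/O)[NH2:5])[NH2:6]`

Two bonds have to break in this step, N5-H5 and C3-C10, and one bond, C3-H5, has to form. The reactant `[H]/N=[C:3](/N)[CH:10](/[N:4]=[C:7](/O)[NH2:5])[NH2:6]` carries at C10 an amidine carbon C3, the amino nitrogen N6 and the imine nitrogen N4. N4 is doubly bonded to C7, and C7 bears a hydroxyl group and the amino nitrogen N5, from which H5 departs. As drawn, the hydrogen passes from N5 to C3 while C3 leaves C10, so the molecule falls into two fragments: `[H]/[N:5]=[C:7](O)/[N:4]=[CH:10]\[NH2:6]`, which keeps the chain from N5 through C7 and N4 to C10 and N6, and `[H]/N=[CH:3]/N`, the amidine fragment with the former H5 now on C3. Along that chain the double bonds change places. C7-N5 rises to a double bond, C7-N4 drops to a single bond, and C10-N4 rises to a double bond. At the saddle point six of the seven named atoms form a ring, H5, N5, C7, N4, C10 and C3; N6 stands outside it, attached to C10.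

The saddle point and the minima on both sides of it were optimised at B3LYP-D3(BJ)/def2-SVP in the gas phase, and every other level discussed below is a single point on those structures. Three questions are open. How high is the barrier for this fragmentation? How does the number differ between the levels applied to this one saddle point? Does the sign of the reaction energy depend on the level? As to conventions, unless something else is named, an energy here is an electronic energy at B3LYP-D3(BJ)/def2-SVP in the gas phase, and a barrier is counted from the minimum at the reactant end of the path.

The shifts come before the barriers. For the second level in the series, in electronic energy in the gas phase, the change from B3LYP-D3(BJ)/def2-SVP to B3LYP/def2-SVP//B3LYP-D3(BJ)/def2-SVP moves the barrier, counted from the minimum at the reactant end of the path, by 0.2 kcal/mol, which counts as about the same. Turning to the next level, in electronic energy in the gas phase, the change from B3LYP-D3(BJ)/def2-SVP to M06-2X/def2-TZVP//B3LYP-D3(BJ)/def2-SVP raises the barrier, counted from the minimum at the reactant end of the path, by 7.2 kcal/mol. For the remaining level, in electronic energy in the gas phase, the change from B3LYP-D3(BJ)/def2-SVP to ωB97M-V/def2-TZVP//B3LYP-D3(BJ)/def2-SVP raises the barrier, counted from the minimum at the reactant end of the path, by 7.7 kcal/mol.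

With the levels taken in that order, the barrier in electronic energy above the minimum at the reactant end of the path in the gas phase, always with the saddle point and the minima on both sides as optimised at B3LYP-D3(BJ)/def2-SVP, comes to 41.5 kcal/mol at B3LYP-D3(BJ)/def2-SVP, 41.6 kcal/mol at B3LYP/def2-SVP, 48.7 kcal/mol at M06-2X/def2-TZVP and 49.1 kcal/mol at ωB97M-V/def2-TZVP.

The reaction energies refer to the two minima that end the path. The geometry's own level yields a reaction energy of -2.1 kcal/mol in electronic energy between the minima at the two ends of the path at B3LYP-D3(BJ)/def2-SVP in the gas phase. The second level in the series has a reaction energy of -4.1 kcal/mol in electronic energy between the minima at the two ends of the path at B3LYP/def2-SVP//B3LYP-D3(BJ)/def2-SVP in the gas phase. The third level in the series returns a reaction energy of 1.7 kcal/mol in electronic energy between the minima at the two ends of the path at M06-2X/def2-TZVP//B3LYP-D3(BJ)/def2-SVP in the gas phase. The series closes with a reaction energy of 1.5 kcal/mol in electronic energy between the minima at the two ends of the path at ωB97M-V/def2-TZVP//B3LYP-D3(BJ)/def2-SVP in the gas phase.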